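`CC[N+:4](=[CH2:6])[O-:3].C[C:7]([N+](=O)[O-])=[CH2:2]`

The ring of atoms in which the bonds change has five members: C6, N4 and O3 from one partner, C2 and C7 from the other. The first partner is `CC[N+:4](=[CH2:6])[O-:3]`, in which N4 carries an ethyl group and a formal positive charge, is doubly bonded to the methylene carbon C6, and is singly bonded to O3, which carries the formal negative charge. The second is `C[C:7]([N+](=O)[O-])=[CH2:2]`, an alkene whose methylene end is C2 and whose other carbon, C7, bears both a methyl group and a nitro group. The product `CC[N:4]1[CH2:6][CH2:2][C@:7](C)([N+](=O)[O-])[O:3]1` is a saturated ring in which C6 is joined to C2 and O3 to C7, with C7 now a stereocentre carrying four different substituents.

Read off the drawn structures, two bonds form: C6-C2 closes between the two methylene carbons, and O3-C7 closes between the oxygen and the substituted alkene carbon. C6-N4 drops to a single bond, and C2-C7 drops to a single bond as well. The transition state located for this channel is the endo one.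

Three questions remain open once the structures have been read. Where along the path does the transition state lie? How high is it? And do the two new bonds change together or one after the other? None of them can be settled from the drawings, and each is taken up below where the path reaches it.

Two conventions are needed for what comes next. On the energies, the level is B3LYP-D3(BJ)/def2-SVP in the gas phase and the energies are given in electronic energy, unless something else is named; a barrier is counted from the complex of the two partners. On the electronic descriptors, the charges are IAO charges and the bond orders are of Wiberg's kind, in the IAO basis.

The place to look at the top of the profile is the pair of closing contacts, carbon to carbon on one side of the ring and oxygen to carbon on the other. In the computed path, 40% into the stretch of the path in which the bonds change, the electronic energy at B3LYP-D3(BJ)/def2-SVP in the gas phase stands at 9.1 kcal/mol above the complex of the two partners; C6-C2 is 2.05 Å long (bond order 0.47), O3-C7 is 2.28 Å long (0.23). On its location, the transition state comes at 40% of the stretch of the path in which the bonds change. The climb to this point comes out as a 9.1 kcal/mol barrier in electronic energy above the complex of the two partners at B3LYP-D3(BJ)/def2-SVP in the gas phase. A single-point refinement on the same geometry yields a 14.2 kcal/mol barrier in electronic energy above the complex of the two partners at ωB97M-V/def2-TZVP//B3LYP-D3(BJ)/def2-SVP in the gas phase. What the two values show is the spread between two functionals for this one case; which of them stands closer to the truth is a matter the calculations leave open.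

As for the sequence of the two closures, along the path C6-C2 changes before O3-C7.

What remains is the product end of the path, where the thing to inspect is again the same two contacts, now as ring bonds of the heterocycle, alongside the energy of the closed ring. There, 100% into the stretch of the path in which the bonds change, the electronic energy at B3LYP-D3(BJ)/def2-SVP in the gas phase stands at 18.2 kcal/mol below the complex of the two partners; C6-C2 is 1.56 Å long (bond order 0.97), O3-C7 is 1.49 Å long (0.90).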